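The forecaster thought at once that this would be no ordinary carbonyl addition. The starting material `C[C@@H:7]([CH:6]=[O:5])[C:8]([NH2:4])=[O:3]` carries an aldehyde group and a primary amide on the same carbon, C7, which also bears a methyl group. The product `C[C@H:7]1[O:5][C@H:6]1[O+:3]=[C-:8][NH2:4]` is drawn with a three-membered ring of C7, C6 and O5, and with a positive charge on O3 next to a negative charge on C8, the carbon that keeps the amino group.

Reading the two drawings side by side, three things must happen. C6-O3 forms, tying the amide oxygen to the old aldehyde carbon. C7-C8 breaks, cutting the amide carbon off the chain. C7-O5 forms, which closes the small ring.

The forecaster reasoned that the amide oxygen would be a poor nucleophile toward the aldehyde carbon. It reasoned that C7 would have to give up a strong bond in the same step. The forecaster judged that the product should be very unfavourable, because it would carry separated charges and a three-membered ring. The methyl group was expected to give C7 hardly any help, and the amino group was expected to soften the charge on C8 only in part. From such a costly product the forecaster concluded that the transition state should lie toward the product side, with the barrier expected to be beyond what heating could supply. The forecaster argued that the link from C6 to O3 should be the tighter of the two new bonds at the saddle point, since it thought this bond would carry the electron flow that frees C8. The ring closure at C7 was expected to trail somewhat.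

Now to what the calculation gives, geometry before energy. The reacting atoms form a ring of five atoms at the saddle point, and the path runs in one stage. The saddle point shows 2.02 Å for C7-O5 and 1.56 Å for C6-O3 and 2.35 Å for C7-C8 at the transition state. For scale, the finished product has C7-O5 measuring 1.44 Å at the product end of the path and C6-O3 measuring 1.40 Å, while the starting material has C7-C8 measuring 1.53 Å at the reactant end of the path. The calculation finds a single imaginary frequency of 523i cm-1, and C7-O5 makes up 49% of the stretching of the three forming and breaking bonds in the imaginary mode.

How far has each bond gone? A word on the bookkeeping: bond orders are Wiberg bond orders in the IAO basis and charges are IAO charges, at B3LYP-D3(BJ)/def2-SVP. By that count, C6-O3 has covered 72% of the way to its product bond order at the transition state, and C7-C8 has covered 71% of the way to its product bond order. For the ring closure, C7-O5 has covered 45% of the way to its product bond order. On the whole, the three forming and breaking bonds have made 63% of their change in bond order on average. The charges tell where the electrons sit: the calculation puts 0.43 e on C8 at the reactant end of the path and 0.05 e on C8 at the transition state. The ring oxygen carries -0.37 e on O5 at the reactant end of the path and -0.51 e on O5 at the transition state.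

Then the energies, with the convention stated once: what follows is electronic energy at ωB97M-V/def2-TZVP on geometries from B3LYP-D3(BJ)/def2-SVP in the gas phase wherever nothing else is named, with each barrier counted from the minimum at the reactant end of the path. The calculation gives a reaction energy of 62.6 kcal/mol in electronic energy between the minima at the two ends of the path at ωB97M-V/def2-TZVP//B3LYP-D3(BJ)/def2-SVP in the gas phase. As for the climb, the same saddle point gives a barrier in electronic energy above the minimum at the reactant end of the path in the gas phase of 101.6 kcal/mol at B3LYP-D3(BJ)/def2-SVP, 104.2 kcal/mol at M06-2X/def2-TZVP and 101.7 kcal/mol at ωB97M-V/def2-TZVP.

That leaves the guesses, taken one at a time. On the height of the climb, the blind forecast of 70.0 kcal/mol for the barrier in electronic energy above the minimum at the reactant end of the path at ωB97M-V/def2-TZVP//B3LYP-D3(BJ)/def2-SVP in the gas phase came out 31.7 kcal/mol too low. On where the saddle point sits, the blind forecast that the transition state would be late holds: the saddle point is late. On the ring-closing bond, the blind forecast of 2.00 Å for C7-O5 at the transition state came out 0.02 Å too short, which counts as a hit. On the bond to the amide oxygen, the forecast of 1.85 Å for C6-O3 came out 0.29 Å too long.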